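In the forecaster's view the first thing to see would be the two ends of the chain. I write the step down: `Cl/[C:1](=[CH:2]/[CH:6]=[CH:5]\[CH:8]=[CH2:9])[CH2:7]c1ccccc1>>Cl[C:1](/[CH:2]=[CH:6]\[CH:5]=[CH:8]/[CH3:9])=[CH:7]\c1ccccc1`. I read it atom by atom. C7 carries the phenyl ring and H7. C7 is joined to C1. C1 carries the chlorine. From C1 the chain runs on through C2, C6, C5 and C8 to C9, the terminal methylene. The reactant has three double bonds in that chain: C1-C2, C6-C5 and C8-C9. Good, I have the skeleton.

Now the changes, one at a time. H7-C7 breaks. H7-C9 forms. C9 ends as a methyl group. C7-C1 rises to a double bond. C2-C6 rises to a double bond. C5-C8 rises to a double bond. C1-C2 drops to a single bond. C6-C5 drops to a single bond. C8-C9 drops to a single bond. The phenyl ring stays on C7 and the chlorine stays on C1. As drawn, from left to right, this step is a [1,7]-sigmatropic hydrogen shift.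

Back to the forecaster and the barrier. The forecaster reasoned that the phenyl ring would stabilise C7 as it gives up its hydrogen. The forecaster expected the product to gain conjugation between the phenyl ring, the new double bond and the remaining diene. The forecaster thought that these two effects should lower the barrier slightly. Then the shape of the saddle point. The forecaster reasoned that a more stable product should pull the transition state toward the reactant side. It reasoned that a hydrogen passing between two carbons of similar character should stay close to the midpoint. The forecaster concluded that the transition state would be central. The forecaster expected both carbon-hydrogen distances to be stretched. It expected the breaking bond to be slightly shorter than the forming one.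

I leave the reasoning there and turn to the calculation. Now the energies. What follows is electronic energy at ωB97M-V/def2-TZVP on geometries from B3LYP-D3(BJ)/def2-SVP in the gas phase wherever nothing else is named, with each barrier counted from the reactant at its lowest located minimum. I take the two ends of the step. Between the two sides lies a reaction energy of 0.7 kcal/mol in electronic energy between the separate, relaxed molecules of the two sides at ωB97M-V/def2-TZVP//B3LYP-D3(BJ)/def2-SVP in the gas phase. How high is the pass between them? The calculation gives a barrier in electronic energy above the reactant at its lowest located minimum at ωB97M-V/def2-TZVP//B3LYP-D3(BJ)/def2-SVP in the gas phase that comes to 28.2 kcal/mol. The blind forecast of 23.0 kcal/mol for the barrier in electronic energy above the reactant at its lowest located minimum at ωB97M-V/def2-TZVP//B3LYP-D3(BJ)/def2-SVP in the gas phase lies 5.2 kcal/mol under the calculated value.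

Next, the hydrogen in flight. I take the bond that has to go. The path starts from H7-C7 measuring 1.10 Å at the reactant end of the path, and then comes H7-C7 measuring 1.34 Å at the transition state. The forecast of 1.42 Å for H7-C7 is 0.08 Å longer than the calculated value and counts as a hit. I go to the far end of the path for the new bond and find H7-C9 measuring 1.11 Å at the product end of the path. Then I step back along the path to H7-C9 measuring 1.40 Å at the transition state. The forecast of 1.46 Å for H7-C9 is 0.06 Å longer than the calculated value and counts as a hit. I set the two distances side by side. H7-C9 at the transition state, 1.40 Å, is longer than H7-C7, 1.34 Å.

How far has everything come at that point? The bond orders are of Wiberg's kind, in the IAO basis and the charges are IAO charges, at B3LYP-D3(BJ)/def2-SVP. For the two bonds to hydrogen I read a bond order of 0.47 for H7-C7 at the transition state and a bond order of 0.43 for H7-C9. Now the bonds drawn double in the product. The chain shows a bond order of 1.27 for C7-C1 at the transition state, a bond order of 1.40 for C2-C6 and a bond order of 1.42 for C5-C8. The bonds drawn double in the reactant show a bond order of 1.45 for C1-C2, a bond order of 1.43 for C6-C5 and a bond order of 1.39 for C8-C9.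

The charges come next, atom by atom. On the hydrogen I find 0.14 e on H7 at the reactant end of the path and then 0.16 e on H7 at the transition state. On the carbon it leaves I find -0.25 e on C7 at the reactant end of the path and then -0.20 e on C7 at the transition state. On the carbon it reaches I find -0.28 e on C9 at the reactant end of the path and then -0.33 e on C9 at the transition state.

Now the progress of the shift itself. H7-C7 stands at 49% of its change in bond order. H7-C9 stands at 45% of its change in bond order. The two forming and breaking bonds have made 47% of their change in bond order on average. The calculation also assigns a synchronicity of 0.95 at the transition state. H7-C7 and H7-C9 are about equally far along at the transition state. The path has a single stage. The blind forecast that the transition state would be central holds: the saddle point is central.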